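`CC(=O)O/[CH:6]=[CH:9]/[O:2][CH2:1][CH:8]=[CH2:7]`

Let us start with the ring of atoms in which the bonds change, and walk round it on the board: O2, C1, C8, C7, C6, C9, and back to O2. The reactant is `CC(=O)O/[CH:6]=[CH:9]/[O:2][CH2:1][CH:8]=[CH2:7]`. O2 carries an allyl group, the chain C1, C8, C7, on one side and a vinyl unit, C9 and C6, on the other, and C6 bears the acetate group. The product is `CC(=O)O[C@@H:6]([CH2:7][CH:8]=[CH2:1])[CH:9]=[O:2]`, an aldehyde with the acetate still on C6.

Now we read off what has to happen. C6-C7 forms. O2-C1 breaks. C9-O2 rises to a double bond, and that gives the aldehyde. C1-C8 rises to a double bond, the terminal alkene of the product. C6-C9 drops to a single bond, and C8-C7 drops to a single bond. One bond forms, one bond breaks, and four others change their order, all in the same step. At the saddle point the reacting atoms form a ring of six atoms, and the optimised structure has it as a chair.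

That much comes from the drawing. What the drawing leaves open is the height. How high is the saddle point above the reactant? And how does the answer depend on the level at which we ask? Before any energy goes on the board we fix our convention: the level is B3LYP-D3(BJ)/def2-SVP in the gas phase and the energies are given in electronic energy, unless something else is named; a barrier is counted from the reactant at its lowest located minimum. The saddle point and the minima on both sides were optimised there, and every other level is a single point on those structures.

For the geometry's own level the calculation finds a barrier of 23.7 kcal/mol in electronic energy above the reactant at its lowest located minimum at B3LYP-D3(BJ)/def2-SVP in the gas phase. The step as a whole comes with a reaction energy of -19.9 kcal/mol in electronic energy between the separate, relaxed molecules of the two sides at B3LYP-D3(BJ)/def2-SVP in the gas phase.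

We keep the basis set and change the functional. We then have a barrier of 26.4 kcal/mol in electronic energy above the reactant at its lowest located minimum at PBE0-D3(BJ)/def2-SVP//B3LYP-D3(BJ)/def2-SVP in the gas phase. As for the shift, set against B3LYP-D3(BJ)/def2-SVP, PBE0-D3(BJ)/def2-SVP//B3LYP-D3(BJ)/def2-SVP raises the barrier, counted from the reactant at its lowest located minimum, by 2.7 kcal/mol, both in electronic energy in the gas phase. Across the step this level has a reaction energy of -20.8 kcal/mol in electronic energy between the separate, relaxed molecules of the two sides at PBE0-D3(BJ)/def2-SVP//B3LYP-D3(BJ)/def2-SVP in the gas phase.

Now we turn to the two levels with the other basis set. Our next entry on the board is a barrier of 29.9 kcal/mol in electronic energy above the reactant at its lowest located minimum at M06-2X/def2-TZVP//B3LYP-D3(BJ)/def2-SVP in the gas phase. Here set against B3LYP-D3(BJ)/def2-SVP, M06-2X/def2-TZVP//B3LYP-D3(BJ)/def2-SVP raises the barrier, counted from the reactant at its lowest located minimum, by 6.2 kcal/mol, both in electronic energy in the gas phase. From reactant to product we write a reaction energy of -18.3 kcal/mol in electronic energy between the separate, relaxed molecules of the two sides at M06-2X/def2-TZVP//B3LYP-D3(BJ)/def2-SVP in the gas phase.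

What does the remaining level say for the same saddle point? It yields a barrier of 29.5 kcal/mol in electronic energy above the reactant at its lowest located minimum at ωB97X-D/def2-TZVP//B3LYP-D3(BJ)/def2-SVP in the gas phase. Beside it goes a reaction energy of -21.1 kcal/mol in electronic energy between the separate, relaxed molecules of the two sides at ωB97X-D/def2-TZVP//B3LYP-D3(BJ)/def2-SVP in the gas phase. For the shift of this one, set against B3LYP-D3(BJ)/def2-SVP, ωB97X-D/def2-TZVP//B3LYP-D3(BJ)/def2-SVP raises the barrier, counted from the reactant at its lowest located minimum, by 5.8 kcal/mol, both in electronic energy in the gas phase.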